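In `C[N-:7][N+:6]#[C:5]C(F)(F)F.CCN(C)[C:2]#[N:1]>>CCN(C)[c:2]1[n:7](C)[n:6][c:5](C(F)(F)F)[n:1]1`, a trifluoromethyl group sits on C5 and a methyl group on N7 of the first reactant, and C2 of the cyano group in the second reactant carries an amino nitrogen bearing one ethyl and one methyl group. As drawn, from left to right, this step is a 1,3-dipolar cycloaddition of a nitrile imine to a cyano group. In the nitrile imine `C[N-:7][N+:6]#[C:5]C(F)(F)F`, the atoms C5, N6 and N7 form an open chain: C5 is triple-bonded to N6, which carries the formal positive charge, and N7, singly bonded to N6, carries the formal negative charge. Its partner `CCN(C)[C:2]#[N:1]` is a neutral molecule with a triple bond between C2 and the terminal atom N1. The product `CCN(C)[c:2]1[n:1][c:5](C(F)(F)F)[n:6][n:7]1C` is a neutral triazole, a ring of three nitrogen and two carbon atoms. Two bonds are new on the product side: C5-N1 forms, and N7-C2 forms. The triple bonds C5-N6 and N1-C2 drop to double bonds in the ring. In that ring, N1 stands between C2 and C5, and N6 stands between C5 and N7. The formal charges of the nitrile imine are absent from the product. Both levels are run on one set of geometries, from B3LYP-D3(BJ)/def2-SVP; a reaction energy is the difference between the separate, relaxed molecules of the two sides; all energies are electronic energies in the gas phase. From B3LYP-D3(BJ)/def2-SVP to B3LYP-D3(BJ)/def2-TZVP this step's reaction energy goes from -89.2 kcal/mol to -79.7 kcal/mol: the reaction energy shifts by +9.5 kcal/mol. Over 76 counted steps of this class, the shift has its median at +9.0 kcal/mol; +8.0 kcal/mol to +10.5 kcal/mol holds eight of ten; this step is among those counted and lies inside that span. Given a further step of the class, add 9.0 kcal/mol to the value at B3LYP-D3(BJ)/def2-SVP, and the result estimates that step's reaction energy at B3LYP-D3(BJ)/def2-TZVP, with a margin of 1.5 kcal/mol (how far that span reaches from its median); the margin is on the shift between the two levels alone, not on how accurate either level is. For this step the rule yields -89.2 kcal/mol plus 9.0 kcal/mol, that is -80.2 kcal/mol, where B3LYP-D3(BJ)/def2-TZVP gives -79.7 kcal/mol; the two values lie 0.5 kcal/mol apart, inside the margin; taken over unchanged, the value at B3LYP-D3(BJ)/def2-SVP would lie 9.5 kcal/mol from the one at B3LYP-D3(BJ)/def2-TZVP. This step's reaction energy is better taken from ωB97M-V/def2-TZVP, which on the same geometries gives -92.4 kcal/mol.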